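In the reaction `COC(=O)[C:1](C#N)=[N+:8]=[N-:6].NC(=O)[CH:5]=[CH2:9]>>COC(=O)[C@@:1]1(C#N)[N:8]=[N:6][C@H:5](C(N)=O)[CH2:9]1`, C1 of the diazo compound carries two groups, a methyl ester group and a cyano group, and it bears no hydrogen. Its third bond runs to N8, the central nitrogen of the diazo unit, drawn with a formal positive charge; the terminal nitrogen N6 is drawn with a formal negative charge. The other reactant is acrylamide, whose alkene has two unlike ends: C5 carries one hydrogen and the primary amide group, and C9 is an unsubstituted methylene end. The drawn product tells how these ends pair up. C1 is bonded to C9 and N6 to C5: the diazo carbon meets the methylene end, and the terminal nitrogen meets the carbon that bears the amide group. Two bonds form, C1-C9 and N6-C5. The product is a pyrazoline, a ring of five atoms running C1, N8, N6, C5, C9 and back to C1. C9 links C1 and C5 directly, and the pair N8 and N6 links them the other way round the ring. Both carbons are stereocentres as drawn: C1 holds the ester group, the cyano group, N8 and C9, and C5 holds the amide group, a hydrogen, N6 and C9. Every atom of the two reactants stays in the product, and N8 and N6 are drawn neutral there, with a double bond between them on both sides of the arrow. At the saddle point of this step the reacting atoms form a ring of five atoms, C1, C9, C5, N6 and N8. How high is the barrier to that point?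

Energies are electronic, at B3LYP-D3(BJ)/def2-SVP; the barrier is counted from the complex of the two partners; each number in a solvent rests on single points at the gas-phase geometries and is set against the gas phase; 0.5 kcal/mol or less counts as about the same. The calculation finds a barrier of 23.3 kcal/mol in the gas phase. In the product, C9 is the methylene link between C1 and C5. In the conductor-like model acetonitrile lowers the barrier by 0.9 kcal/mol and toluene lowers it by 0.5 kcal/mol: the second counts as about the same as in the gas phase. In SMD acetonitrile lowers the barrier by 1.6 kcal/mol and toluene lowers it by 1.1 kcal/mol. The ester, cyano and amide groups keep all their drawn bonds through the step. The two continuum models part most for acetonitrile: SMD gives a barrier 0.7 kcal/mol lower than the conductor-like model. Charges are IAO charges. The labelled atoms are C1, the diazo carbon, with N8 and N6, the two nitrogens of the diazo unit, and C5 and C9, the alkene carbons of acrylamide: at them C1-C9 and N6-C5 form, and C1-N8 and C9-C5 drop to single bonds. Signs aside, the labelled atoms bear 0.22 e less charge at the transition state than at the reactant end of the path. Of every 100 steps computed alike whose labelled atoms bear over 0.10 e less charge, signs aside, at the transition state, acetonitrile in the conductor-like model lowers the barrier in 31, leaves it about the same in 36 and raises it in 33: this step is one of the 31 with the lower barrier; in SMD acetonitrile lowers this step's barrier.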